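In `CC(=O)O/[CH:2]=[CH:9]\[CH:1]=[CH2:4].CC(=O)[C:6]#[CH:5]>>CC(=O)O[C@@H:2]1[CH:9]=[CH:1][CH2:4][CH:5]=[C:6]1C(C)=O` the bonds that have to be made are C4-C5 and C2-C6, and no bond has to be broken outright. As drawn, C4-C1 drops to a single bond, C9-C2 drops to a single bond, C1-C9 rises to a double bond, and C5-C6, the triple bond of the alkyne, drops to a double bond. C2 carries the acetoxy group and C6 carries the acetyl group, so the new bond C2-C6 joins the two carbons that bear these groups, while the new bond C4-C5 joins two carbons that bear neither. As drawn, from left to right, this step is a Diels-Alder reaction with an alkyne as the dienophile. Turning an acyl group about its bond to the alkyne carbon can give more than one saddle point, and only one of them is given here, so its barrier is not shown to be the lowest; in a check of twelve reactions of ester and ketone alkynes (b3lyp-d3bj with def2-svp, three starts each, one group turned) two or three were found, the next about as high as the lowest on ten.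

The saddle point discussed in this case and the minima on both sides were optimised at B3LYP-D3(BJ)/def2-SVP, and each further level in this discussion is a single point on those geometries. The level is B3LYP-D3(BJ)/def2-SVP in the gas phase, the energies are given in electronic energy and a barrier is counted from the separated molecules, unless something else is named. Two questions are open for this one saddle point. How high does it stand at the level of its own geometry, and what do the further levels give?

For this saddle point the calculation gives a 10.1 kcal/mol barrier at B3LYP-D3(BJ)/def2-SVP in the gas phase, in electronic energy, above the separated molecules. The whole step, from the two reactants to the product, comes with a reaction energy of -68.9 kcal/mol at B3LYP-D3(BJ)/def2-SVP in the gas phase, in electronic energy, between the separate, relaxed molecules of the two sides.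

What do the same geometries give at the next level for the barrier and for the reaction energy? On those geometries the saddle point stands with an 18.9 kcal/mol barrier at B3LYP/6-31G(d)//B3LYP-D3(BJ)/def2-SVP in the gas phase, in electronic energy, above the separated molecules. For the whole step, those geometries carry a reaction energy of -61.0 kcal/mol at B3LYP/6-31G(d)//B3LYP-D3(BJ)/def2-SVP in the gas phase, in electronic energy, between the separate, relaxed molecules of the two sides. In electronic energy in the gas phase, the change from B3LYP-D3(BJ)/def2-SVP to B3LYP/6-31G(d)//B3LYP-D3(BJ)/def2-SVP raises the barrier, counted from the separated molecules, by 8.8 kcal/mol.

What do those geometries give at the last level for the two quantities? The saddle point comes out with a 12.5 kcal/mol barrier at PBE0-D3(BJ)/def2-TZVP//B3LYP-D3(BJ)/def2-SVP in the gas phase, in electronic energy, above the separated molecules. The whole step carries a reaction energy of -71.8 kcal/mol at PBE0-D3(BJ)/def2-TZVP//B3LYP-D3(BJ)/def2-SVP in the gas phase, in electronic energy, between the separate, relaxed molecules of the two sides. In electronic energy in the gas phase, the change from B3LYP-D3(BJ)/def2-SVP to PBE0-D3(BJ)/def2-TZVP//B3LYP-D3(BJ)/def2-SVP raises the barrier, counted from the separated molecules, by 2.4 kcal/mol. Outside that comparison, ωB97M-V/def2-TZVP, which benchmarks usually find more accurate, gives this step a barrier of 21.2 kcal/mol and a reaction energy of -67.6 kcal/mol on the same geometries.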